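Hydroxymethyl member: `OC[C:6](/[CH:9]=[CH:7]\[CH:3]=[CH2:5])=[CH2:1]>>OC[C:6]1=[CH:9][CH:7]=[CH:3][CH2:5][CH2:1]1`. Dimethoxymethyl member: `COC(OC)[C:6](/[CH:9]=[CH:7]\[CH:3]=[CH2:5])=[CH2:1]>>COC(OC)[C:6]1=[CH:9][CH:7]=[CH:3][CH2:5][CH2:1]1`. The pair shown is made of two reactions of a single class: from left to right as drawn, a 6 pi electrocyclic ring closure each time.

Same in both members: the six reacting carbons and their labels, and one account of the bonds covers the two. Left-hand side of each: an open chain running C5, C3, C7, C9, C6, C1, with a methylene carbon at each end and with C3 and C6 drawn cis across C7-C9. Right-hand side of each: a six-membered carbon ring holding two double bonds. The new bond is C5-C1, and it closes the ring. C3-C7 rises to a double bond. C9-C6 rises to a double bond. C5-C3 drops to a single bond. C7-C9 drops to a single bond. C6-C1 drops to a single bond. The one thing changed is the group on C6: the hydroxymethyl group in the hydroxymethyl member, the dimethoxymethyl group in the dimethoxymethyl member. Its carbon carries one hydroxyl in the former and two methoxy groups in the latter. On both sides of each reaction the group sits directly on C6, an atom whose bonds change: one atom in from the C1 end of the chain on the left, a ring atom next to C1 on the right.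

Lower means more negative or less positive, and a lower member is named only where the two differ by more than 1.0 kcal/mol; in the solvent model no structure is relaxed again: reactants and products stand as optimised in the gas phase; either member's reaction energy is a difference between the reactant and the product, each at its lowest located minimum: right-hand side less left-hand side; the level B3LYP-D3(BJ)/def2-SVP and electronic energy are common to the four reaction energies. For the reaction energy in the gas phase the calculation returns -20.1 kcal/mol for the hydroxymethyl member and -21.9 kcal/mol for the dimethoxymethyl member, so that the dimethoxymethyl member lies 1.8 kcal/mol lower. In a conductor-like polarizable continuum model of acetonitrile the reaction energy of the hydroxymethyl member is -19.8 kcal/mol and that of the dimethoxymethyl member -21.2 kcal/mol: a difference of 1.4 kcal/mol, and the dimethoxymethyl member lies lower. The dimethoxymethyl member's reaction energy less the hydroxymethyl member's equals the energy of an exchange on paper, in which the dimethoxymethyl member's reaction runs forwards and the hydroxymethyl member's backwards. The step from the gas phase to the conductor-like model of acetonitrile changes the reaction energy of the hydroxymethyl member by +0.3 kcal/mol and that of the dimethoxymethyl member by +0.7 kcal/mol: the difference goes from -1.8 kcal/mol to -1.4 kcal/mol, a change of 0.4 kcal/mol. The count for this class covers 108 pairs built from 88 reactions: one reaction energy shifts by 0.4 kcal/mol and a pair's difference by 0.2 kcal/mol (median sizes); in eight pairs out of ten the difference changes by 0.6 kcal/mol at most; a lower member can be named in the gas phase in 81 pairs: in the conductor-like model of acetonitrile the same member is lower in 73, the other in none, and the call is too close in 8; that count includes this pair. On a further pair from this class, no correction is applied: the difference in the gas phase is taken over in the conductor-like model of acetonitrile, and eight times out of ten that misses by 0.6 kcal/mol or less; in 73 of the 81 ranked pairs the lower member stays the same; the 0.2 kcal/mol of a difference compares with 0.4 kcal/mol for a reaction energy on its own: at least double; the counts compare one setting with the other and give no verdict on the continuum model. This pair: a change of 0.4 kcal/mol in the difference, within the 0.6 kcal/mol that covers eight pairs in ten; the ranking is the same both times: the dimethoxymethyl member lies lower in the gas phase and in the conductor-like model of acetonitrile.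

How often such an estimate holds was counted on some computed cases of the class; for further cases it may hold less often.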